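Both reactions share one chain and one event. Drawn for the trifluoromethyl member, the step is `C[C:7]([CH3:6])=[CH:2][CH-:8][N+:1]#[C:5]C(F)(F)F>>C[C:7](=[CH2:6])/[CH:2]=[CH:8]\[N:1]=[CH:5]\C(F)(F)F`. The hydrogen H6 leaves the methyl carbon C6 and arrives on C5, at the other end of the chain. H6-C6 breaks and H6-C5 forms. Along the chain, C6-C7 rises to a double bond, C2-C8 rises to a double bond, C7-C2 drops to a single bond and N1-C5 drops from a triple to a double bond.

One group differs, and it stands on C5. The trifluoromethyl member starts from `C[C:7]([CH3:6])=[CH:2][CH-:8][N+:1]#[C:5]C(F)(F)F`, the cyano member from `C[C:7]([CH3:6])=[CH:2][CH-:8][N+:1]#[C:5]C#N`. C5 is the atom that gains the bond to the former H6, so the change sits directly on a reacting atom. What does this exchange of groups do to the barrier? What does it do to the bond forming at C5, to the bond breaking at C6, and to the end of the step?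

The barrier comes first. Energies are given in electronic energy at ωB97M-V/def2-TZVP//B3LYP-D3(BJ)/def2-SVP in the gas phase and a barrier is counted from the reactant at its lowest located minimum, unless something else is named. For this pair, from the cyano member to the trifluoromethyl member the barrier in electronic energy above the reactant at its lowest located minimum at ωB97M-V/def2-TZVP//B3LYP-D3(BJ)/def2-SVP in the gas phase goes up by 1.8 kcal/mol, from 16.2 kcal/mol to 18.0 kcal/mol.

What do the two transition states look like? Charges are IAO charges and bond orders are Wiberg bond orders in the IAO basis, at B3LYP-D3(BJ)/def2-SVP. The group stands on C5, and the bond to ask about is H6-C5. Its partner at the other end of the moving hydrogen is H6-C6. Set side by side, the two members are about the same in the share of its change in bond order that H6-C5 has made, the share of its change in bond order that H6-C6 has made, the charge on H6 and the charge on C6, all at the transition state.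

How do the two bonds stand against each other inside each member? At the transition state of the cyano member, H6-C6 and H6-C5 are about equally far along, and at the transition state of the trifluoromethyl member, H6-C6 and H6-C5 are about equally far along.

Where on the path does the saddle point lie? In this pair, the transition state is central in both members.

What charge sits on C5 itself, the atom that holds the group? The charge on C5 at the transition state of the cyano member, -0.02 e, is more positive than that at the transition state of the trifluoromethyl member, -0.06 e.

Where does the step end? Both products carry the new hydrogen on C5, with the group beside it. For these two products, the reaction energy in electronic energy between the reactant and the product, each at its lowest located minimum at ωB97M-V/def2-TZVP//B3LYP-D3(BJ)/def2-SVP in the gas phase for the cyano member, -24.8 kcal/mol, and that for the trifluoromethyl member, -24.8 kcal/mol, are about the same.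

A second pair of barriers comes from the level of the geometries, and the barrier in electronic energy above the reactant at its lowest located minimum at B3LYP-D3(BJ)/def2-SVP in the gas phase for the cyano member, 13.5 kcal/mol, and that for the trifluoromethyl member, 14.1 kcal/mol, are about the same.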